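What sits on the reacting atoms in `C[N:7]=[N+:5]=[N-:2].COC(=O)CC[C:8]#[CH:4]>>COC(=O)CC[c:8]1[n:7](C)[n:5][n:2][cH:4]1`? N7 of the azide carries a methyl group. C8 of the alkyne carries a two-carbon chain that ends in an ester group. N2 stands bare at the end of the azide, and C4 carries a hydrogen. The step drawn here, read from left to right, is a 1,3-dipolar cycloaddition of an azide to an alkyne. Two bonds form, N7-C8 and N2-C4, and the product holds a ring of five atoms.

What should one look for from these structures alone? The forecaster reasoned that the step would trade two pi bonds for two strong sigma bonds and an aromatic ring. It reasoned that this should make the reaction very strongly downhill. The forecaster expected the cost of bending the azide and kinking the alkyne to govern the barrier. The forecaster thought the ester group too remote to lower the alkyne orbitals or polarize the triple bond. It judged both partners to be unactivated. The two alkyl groups would end up adjacent, and the forecaster reasoned that this would make the path a little harder.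

What has to be agreed before a barrier can be quoted at all? Unless the sentence names something else, read every energy as electronic energy at ωB97M-V/def2-TZVP on geometries from B3LYP-D3(BJ)/def2-SVP in the gas phase and every barrier as measured from the separated molecules. How high, then, is the saddle point? The calculation arrives at a barrier of 19.3 kcal/mol in electronic energy above the separated molecules at ωB97M-V/def2-TZVP//B3LYP-D3(BJ)/def2-SVP in the gas phase. The blind forecast of 27.0 kcal/mol for the barrier in electronic energy above the separated molecules at ωB97M-V/def2-TZVP//B3LYP-D3(BJ)/def2-SVP in the gas phase turned out 7.7 kcal/mol too high.

Is that number tied to the method? On the geometries optimised at B3LYP-D3(BJ)/def2-SVP, the saddle point's and those of the minima on both sides, the barrier in electronic energy above the separated molecules in the gas phase comes to 12.8 kcal/mol at B3LYP-D3(BJ)/def2-SVP, 11.7 kcal/mol at B3LYP-D3(BJ)/6-31G(d), 19.1 kcal/mol at M06-2X/6-311+G(d,p) and 19.3 kcal/mol at ωB97M-V/def2-TZVP. Two shifts can be read against the level of the geometries. In electronic energy in the gas phase, the change from B3LYP-D3(BJ)/def2-SVP to B3LYP-D3(BJ)/6-31G(d)//B3LYP-D3(BJ)/def2-SVP lowers the barrier, counted from the separated molecules, by 1.1 kcal/mol. In electronic energy in the gas phase, the change from B3LYP-D3(BJ)/def2-SVP to M06-2X/6-311+G(d,p)//B3LYP-D3(BJ)/def2-SVP raises the barrier, counted from the separated molecules, by 6.3 kcal/mol.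

Does a continuum around the molecules move the number? Going from the gas phase to a conductor-like polarizable continuum model of acetonitrile at B3LYP-D3(BJ)/def2-SVP, in electronic energy, raises the barrier, counted from the separated molecules, by 2.8 kcal/mol, and going from the gas phase to the SMD (solvation model based on density) continuum model of acetonitrile at B3LYP-D3(BJ)/def2-SVP, in electronic energy, raises the barrier, counted from the separated molecules, by 1.8 kcal/mol. The same question goes to the other medium: going from the gas phase to a conductor-like polarizable continuum model of toluene at B3LYP-D3(BJ)/def2-SVP, in electronic energy, raises the barrier, counted from the separated molecules, by 1.6 kcal/mol, while going from the gas phase to the SMD (solvation model based on density) continuum model of toluene at B3LYP-D3(BJ)/def2-SVP, in electronic energy, moves the barrier, counted from the separated molecules, by 0.5 kcal/mol: the two values count as about the same.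

Where does the step lead? The path ends with a -70.2 kcal/mol reaction energy in electronic energy between the minima at the two ends of the path at B3LYP-D3(BJ)/def2-SVP in the gas phase. A second figure is a -71.9 kcal/mol reaction energy in electronic energy between the minima at the two ends of the path at ωB97M-V/def2-TZVP//B3LYP-D3(BJ)/def2-SVP in the gas phase. The calculation also yields a -76.6 kcal/mol reaction energy in electronic energy between the separate, relaxed molecules of the two sides at ωB97M-V/def2-TZVP//B3LYP-D3(BJ)/def2-SVP in the gas phase. The blind forecast of -62.0 kcal/mol for the reaction energy in electronic energy between the separate, relaxed molecules of the two sides at ωB97M-V/def2-TZVP//B3LYP-D3(BJ)/def2-SVP in the gas phase turned out 14.6 kcal/mol too high.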